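What would you think first on seeing `[H]/N=C(/C)[C@H](O)[C@@H](N)O` beside its two products, `N/C=C/O` and `[H]/N=C(/C)O`? The forecaster thought at once of a closed loop of four reacting atoms. It reasoned that such a tight arrangement should be awkward and should make the barrier large.

Let me put the labels on the board, so that you can follow: `[H]/N=[C:9](/C)[C@H:7](O)[C@@H:2](N)[OH:8]>>N/[CH:2]=[CH:7]/O.[H]/N=[C:9](/C)[OH:8]`. The reacting atoms are C2, C7, C9 and O8, and they form a ring of four atoms at the transition state. C9-O8 forms. C7-C9 breaks. C2-O8 breaks. In the drawn product the C7-C2 bond rises to a double bond. You can also read off the groups: C9 is the imine carbon and bears a methyl group, C2 bears an amino group, and C7 bears a hydroxyl group.

How did the forecaster go on from there? The forecaster argued that the imine carbon should welcome the incoming oxygen. It reasoned that the amino group could push electron density toward its carbon and so should ease the departure of the hydroxyl oxygen. It thought that the hydroxyl group on the middle carbon could steady the negative character expected there. The forecaster concluded that this push and pull should bring the barrier below that of a nonpolar version, but that the four-membered arrangement would still keep it large. For the geometry, the forecaster expected both breaking bonds to be stretched yet still holding. It judged that the bonds would have changed to a middling degree, and so it guessed a central transition state.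

Now to the calculation, and we take geometry before energy. What does the saddle point look like? The calculation gives 1.67 Å for C9-O8 and 1.66 Å for C7-C9 and 2.18 Å for C2-O8 at the transition state. To speak of how far each bond has changed you need a convention: the bond orders are of Wiberg's kind, in the IAO basis and the charges are IAO charges, at B3LYP-D3(BJ)/def2-SVP on the data set's geometries. The calculation then gives a C9-O8 bond order of 0.60 at the transition state, a C7-C9 bond order of 0.76 and a C2-O8 bond order of 0.21. On how far each has come: C2-O8 has made 78% of its change in bond order, and C7-C9 has made 22% of its change in bond order. For the forming bond, C9-O8 has made 56% of its change in bond order. Across the set, the three forming and breaking bonds have made 52% of their change in bond order on average. Where does the charge sit? The calculation puts -0.65 e on O8 and 0.16 e on C2.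

Next you need the energies, and a word on how they are counted: the level is B3LYP-D3/TZVP in the gas phase and the energies are given in electronic energy, unless something else is named; a barrier is counted from the reactant as the data set optimised it on its own. The energies are the RGD1 data set's own, at B3LYP-D3/TZVP; the set assigned the saddle point to this reaction with a trained classifier and reports no path followed from it at a DFT level; bond orders and charges are ours, at B3LYP-D3(BJ)/def2-SVP on the data set's geometries. How high is the climb? The calculation gives a 67.1 kcal/mol barrier in electronic energy at B3LYP-D3/TZVP in the gas phase (above the reactant as the data set optimised it on its own). For the balance of the two sides it gives a reaction energy of 17.1 kcal/mol in electronic energy at B3LYP-D3/TZVP in the gas phase (between the molecules of the two sides, each as the data set optimised it on its own). For the way back it gives a reverse barrier of 50.0 kcal/mol in electronic energy at B3LYP-D3/TZVP in the gas phase (above the separate products, each as the data set optimised it on its own).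

Now the verdicts, item by item. On the barrier: the blind forecast of 46.0 kcal/mol for the barrier in electronic energy at B3LYP-D3/TZVP in the gas phase (above the reactant as the data set optimised it on its own) came out 21.1 kcal/mol too low. On the carbon-carbon bond: the blind forecast of 2.15 Å for C7-C9 at the transition state came out 0.49 Å too long. On the breaking carbon-oxygen bond: the forecast of 1.95 Å for C2-O8 came out 0.23 Å too short. On the position of the saddle point: the blind forecast that the transition state would be central holds: the transition state is central.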